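The ring in which the bonds change has six atoms, and they can be read off the reaction as drawn: `C[CH:7](C)[C:9](N)=[C:4](N)[NH2:1]>>[H]/[N:1]=[C:4](\N)[C:9](N)=[C:7](C)C.[H][H]`. Start at N1, which carries H1 and is joined to C4. C4 is joined by the drawn double bond to C9, and C9 is joined to C7, which carries H7 and two methyl groups. C4 and C9 each bear a further amino group. Going from H7 across to H1 closes the ring of six.

What must happen can be read from the two sides of the arrow. The H7-H1 bond forms, C7-H7 breaks and N1-H1 breaks. Along the chain between them, C7-C9 rises to a double bond, C9-C4 drops to a single bond, and C4-N1 rises to a double bond. The far side of the arrow holds `[H]/N=C(\N)C(N)=C(C)C` and `[H][H]`.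

That much the drawing gives, and a careful reader stops there to ask what it leaves open. How high is the top of this path? Where along the stretch of bond change does that top lie? Do the bonds change together, or one after the other? And what remains of the old bonds to hydrogen on the far side of the top? Each of these needs a number, and a number needs its terms.

The terms come first: energies are given in electronic energy at B3LYP-D3(BJ)/def2-SVP in the gas phase, unless something else is named, and a barrier is counted from the minimum at the reactant end of the path. Further, by bond order is meant the Wiberg bond order in the IAO basis.

Now to the molecule. What stands between H7 and H1, and what holds each of them, near the start of the stretch? In the calculation, at 2% of the stretch of the path in which the bonds change the electronic energy at B3LYP-D3(BJ)/def2-SVP in the gas phase is 19.4 kcal/mol above the minimum at the reactant end of the path, with H7-H1 at 1.56 Å (bond order 0.03), C7-H7 at 1.23 Å (0.85), N1-H1 at 1.03 Å (0.87).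

The next thing to know is the height of the top. The climb comes out as a 53.0 kcal/mol barrier in electronic energy above the minimum at the reactant end of the path at B3LYP-D3(BJ)/def2-SVP in the gas phase. A second estimate is a 60.3 kcal/mol barrier in electronic energy above the minimum at the reactant end of the path at ωB97M-V/def2-TZVP//B3LYP-D3(BJ)/def2-SVP in the gas phase.

A height alone says nothing of place, so the sceptic asks where on the stretch that top stands. The transition state lies at 43% of the stretch of the path in which the bonds change. Judged by how far the bond changes have come, the transition state is central.

That leaves the question of how the changes are spread along the path. Along the path the bonds change in one stage. Bond by bond, H7-H1 is half changed at 43% of the stretch of the path in which the bonds change, C7-H7 is half changed at 33% of that stretch, and N1-H1 is half changed at 40% of that stretch.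

One more look is needed, on the far side of the top. How close are H7 and H1 there, and what is left of C7-H7 and N1-H1? On the computed path, at 77% of the stretch of the path in which the bonds change the electronic energy at B3LYP-D3(BJ)/def2-SVP in the gas phase is 43.1 kcal/mol above the minimum at the reactant end of the path, with H7-H1 at 0.79 Å (bond order 0.84), C7-H7 at 2.09 Å (0.05), N1-H1 at 1.72 Å (0.13). The point at 77% of that stretch is not the path's end: its energy stands 22.4 kcal/mol above the minimum at the product end of the path. The calculation gives a 20.7 kcal/mol reaction energy in electronic energy between the minima at the two ends of the path at B3LYP-D3(BJ)/def2-SVP in the gas phase.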